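Start with the left side of `C[CH:2](C)[C:4](=[O:9])[N-:6][N+:5](C)(C)C>>C[CH:2](C)[N:6]=[C:4]=[O:9].C[N:5](C)C`, and ask what sits on each reacting atom. C2 carries two methyl groups and one hydrogen, and its fourth partner is C4. C4 is the acyl carbon: it holds C2, the carbonyl oxygen O9 and N6. N6 bears the formal negative charge and has two partners, C4 and N5. And N5? It bears the formal positive charge and three methyl groups, and the whole molecule is neutral.

The step drawn here, read from left to right, is a Curtius-type rearrangement of an N-acyl aminimide, the carbon group passing from the acyl carbon to nitrogen as the tertiary amine leaves.

What do you find on the right? You find two molecules with no formal charge on any atom. One is the isocyanate `C[CH:2](C)[N:6]=[C:4]=[O:9]`, where the isopropyl group stands on N6 and C4 lies between N6 and O9, with a double bond to each. The other is trimethylamine `C[N:5](C)C`, made up of N5 and its three methyl groups. Which bond is new? C2-N6 forms, and C4-N6 rises to a double bond. Which bonds are gone? C2-C4 breaks, and N6-N5 breaks. What are the partners of N6 on the right? They are C2 and C4, in place of C4 and N5.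

All energies are electronic energies in the gas phase; reaction energies are differences between the separate, relaxed molecules of the two sides; the two levels differ in how the energy is computed, not in the structures: the geometries are those of B3LYP-D3(BJ)/def2-SVP. For this step the calculation gives a reaction energy of -17.7 kcal/mol at M06-2X/def2-TZVP and of -16.6 kcal/mol at ωB97M-V/def2-TZVP; the shift is +1.1 kcal/mol. For this class (33 counted steps), the median shift is +1.1 kcal/mol, with eight of ten between +0.7 kcal/mol and +1.3 kcal/mol; among those counted, this step lies inside that span. For a further step in this class, add 1.1 kcal/mol to its reaction energy at M06-2X/def2-TZVP to estimate the one at ωB97M-V/def2-TZVP; 0.4 kcal/mol is the margin, that span's farthest reach from its median; it is the shift's spread that the margin measures: how near either level comes to the true value is another matter. Worked on this step, -17.7 kcal/mol plus 1.1 kcal/mol makes -16.6 kcal/mol: the value at ωB97M-V/def2-TZVP, to the tenth; the rule aside, 1.1 kcal/mol separates the value at M06-2X/def2-TZVP from the value at ωB97M-V/def2-TZVP.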